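`[O+:9]([O-:3])=[CH2:7].C1CC[C:4](=[O:2])C1`

Look at the two structures the way the forecaster did. The forecaster thought at once of a dipole meeting a carbonyl group. The forecaster reasoned that O3 would be the nucleophilic end of the carbonyl oxide and C7 its electrophilic end. It reasoned that C4 would be short of electrons and that O2 would have them to spare. The forecaster argued that donation from a lone pair on O3 into the carbonyl group at C4 should be the leading interaction, so O3-C4 was expected to be the shorter of the two new contacts at the saddle point. The forecaster judged the parent carbonyl oxide to be very reactive and expected a strong release of energy, which should push the transition state early and keep the barrier low. Against that, the forecaster reasoned that the two alkyl arms of the ketone would feed electrons to C4 and would stand in the way of O3, so the barrier should sit above that of an aldehyde and above the separated molecules.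

What can you read off the drawing yourself? C7-O2 forms and O3-C4 forms, and the product has a new ring that shares C4 with the cyclopentane ring. Let us fix names: partner A is `[CH2:7]=[O+:9][O-:3]`, which bears O3, C7 and O9, and partner B is `[O:2]=[C:4]1CCCC1`, which bears O2 and C4. The reacting atoms form a ring of five atoms at the transition state.

How close have the partners come there? Take the contact between the methylene carbon and the ketone oxygen. The optimised saddle point has C7-O2 at 2.10 Å at the transition state, and at the end of the path you find C7-O2 at 1.41 Å at the product end of the path. The blind forecast of 2.35 Å for C7-O2 at the transition state came out 0.25 Å too long. Now the other contact. In the same structure you meet O3-C4 at 2.25 Å, against O3-C4 at 1.43 Å at the product end of the path. On this distance, the blind forecast of 2.05 Å for O3-C4 at the transition state came out 0.20 Å too short. The guess that O3-C4 would be the shorter of the two new contacts did not hold.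

How much bonding is in these contacts? A word on terms: by bond order is meant the Wiberg bond order in the IAO basis, by charge the IAO charge, at B3LYP-D3(BJ)/def2-SVP. The calculation finds that C7-O2 has covered 21% of the way to its product bond order at the transition state, and that O3-C4 has covered 20% of the way to its product bond order. As for where the saddle point lies on the way, the blind forecast that the transition state would be early holds: the saddle point is early.

Now to the energies, and you need the convention: unless something else is named, an energy here is an electronic energy at ωB97X-D/def2-TZVP on geometries from B3LYP-D3(BJ)/def2-SVP in the gas phase, and a barrier is counted from the separated molecules. What does it cost to bring the two molecules into shape? On the geometry's own level, the 5.5 kcal/mol of electronic energy to distort partner A, the 3.7 kcal/mol of electronic energy to distort partner B and the electronic interaction energy of -20.4 kcal/mol between them add up to the barrier of -11.2 kcal/mol in electronic energy above the separated molecules at B3LYP-D3(BJ)/def2-SVP in the gas phase. For the whole step the computation yields a reaction energy of -51.2 kcal/mol in electronic energy between the separate, relaxed molecules of the two sides at ωB97X-D/def2-TZVP//B3LYP-D3(BJ)/def2-SVP in the gas phase. And how high is the saddle point? The computed answer is a barrier of -5.6 kcal/mol in electronic energy above the separated molecules at ωB97X-D/def2-TZVP//B3LYP-D3(BJ)/def2-SVP in the gas phase. The blind forecast of 6.0 kcal/mol for the barrier in electronic energy above the separated molecules at ωB97X-D/def2-TZVP//B3LYP-D3(BJ)/def2-SVP in the gas phase came out 11.6 kcal/mol too high.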